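`COc1ccccc1[CH2:4][CH2:8][S@@:1](C)=[O:7]>>COc1ccccc1[CH:4]=[CH2:8].C[S:1][OH:7]`

`C[S@@:1](=[O:7])[CH2:8][CH2:4]c1ccco1>>C[S:1][OH:7].c1coc([CH:4]=[CH2:8])c1`

The pair shown is made of two reactions of a single class: from left to right as drawn, a sulfoxide syn elimination each time.

Both reactions share one reacting core. Each left-hand side is a single molecule, a sulfoxide: S1 carries O7 and a methyl group and is bonded to C8, C8 is bonded to C4, and C4 carries H4 and the group that varies. Each right-hand side holds two molecules. One is an alkene with C4 and C8 as its two carbons; the other is the same in both reactions, a chain of methyl group, S1, O7 and H4. The right-hand side has the new bond H4-O7, which the left-hand side lacks. H4-C4 and C8-S1 are gone, C4-C8 rises to a double bond, and S1-O7 drops to a single bond. The one group that changes is the ring on C4. In the 2-methoxyphenyl member it is a benzene ring with a methoxy group on the ring carbon adjacent to the point of attachment. In the 2-furyl member it is a furan ring attached through a carbon adjacent to the ring oxygen. On both sides of both reactions, this ring stands directly on C4, an atom whose bonds change, and one atom away from C8.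

At neither level is a structure relaxed again: reactants and products stand as optimised at B3LYP-D3(BJ)/def2-SVP; one definition serves both members: right-hand side less left-hand side, taken between the separate, relaxed molecules of the two sides; a difference of 1.0 kcal/mol or less is too close to call; above that, the lower reaction energy is the more negative or less positive one; neither the kind of energy nor the medium changes: each number is an electronic reaction energy in the gas phase.

At B3LYP/def2-SVP, 5.0 kcal/mol is computed as the reaction energy of the 2-methoxyphenyl member, 1.5 kcal/mol as that of the 2-furyl member: the 2-furyl member is lower in reaction energy by 3.5 kcal/mol.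

The 2-methoxyphenyl member has a reaction energy of 12.2 kcal/mol at B3LYP-D3(BJ)/def2-SVP, the 2-furyl member one of 7.1 kcal/mol; the difference comes to 5.1 kcal/mol, and the lower value belongs to the 2-furyl member.

Subtracting the 2-methoxyphenyl member's reaction energy from the 2-furyl member's gives the energy of a formal exchange: the 2-furyl member's reaction forwards, the 2-methoxyphenyl member's backwards.

From B3LYP/def2-SVP to B3LYP-D3(BJ)/def2-SVP, +7.2 kcal/mol is the shift of the 2-methoxyphenyl member's reaction energy and +5.6 kcal/mol that of the 2-furyl member's; the difference reads -3.5 kcal/mol at B3LYP/def2-SVP and -5.1 kcal/mol at B3LYP-D3(BJ)/def2-SVP and so changes by 1.6 kcal/mol.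

The count for this class covers 74 pairs built from 69 reactions: a reaction energy shifts by 7.0 kcal/mol in the median, a difference by 0.8 kcal/mol (sizes only); eight in ten differences change by 1.4 kcal/mol at most; a lower member is named at B3LYP/def2-SVP in 57 pairs; at B3LYP-D3(BJ)/def2-SVP that member stays lower in 42, gives way in none, and the call is too close in 15; this pair was itself counted.

If a further pair from the class is to be judged, the difference at B3LYP/def2-SVP serves as the estimate at B3LYP-D3(BJ)/def2-SVP, to within 1.4 kcal/mol eight times out of ten; in 42 of the 57 ranked pairs the lower member stays the same; the 0.8 kcal/mol of a difference compares with 7.0 kcal/mol for a reaction energy on its own: at least double; the counts compare one setting with the other and give no verdict on either level.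

For this pair the rule is off by 1.6 kcal/mol, a miss outside the 1.4 kcal/mol that covers eight pairs in ten; at B3LYP/def2-SVP as at B3LYP-D3(BJ)/def2-SVP, the lower reaction energy belongs to the 2-furyl member.

How often such an estimate holds was counted on some computed cases of the class; for further cases it may hold less often.

A basis as small as def2-SVP describes oxidised sulfur poorly. With the geometries unchanged, a better level, ωB97M-V/def2-TZVP, gives reaction energies of +20.0 kcal/mol for the 2-methoxyphenyl member and +16.1 kcal/mol for the 2-furyl member.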